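Begin with what the drawing settles. The cyclopropyl member is drawn as `C/[N+:9]([CH2-:5])=[CH:1]/C.C1CC1[C:7]#[CH:2]>>C[N:9]1[CH2:5][CH:2]=[C:7](C2CC2)[C@@H:1]1C`. The ylide `[CH2-:5]/[N+:9](C)=[CH:1]\C` has a methyl group on C1, a second methyl group on N9 and only hydrogens on C5. Its partner `[CH:2]#[C:7]C1CC1` carries the cyclopropyl ring on C7 and a hydrogen on C2. The chloro member uses the same ylide with `[CH:2]#[C:7]Cl`, a chlorine on C7 in place of the ring. C1-C7 forms and C5-C2 forms, and each product holds a five-membered ring. The one position that varies is therefore an atom that gains a bond, and the varied group ends up on the ring atom next to the methyl-bearing C1.

What can be said before any energy is known? Only what a forecaster would say from these drawings. The forecaster reasoned that the ylide would seek a low empty orbital on the alkyne. It reasoned that chlorine would lower that orbital and that compact chlorine would meet C1 easily. It expected the cyclopropyl ring to act as a mild donor and to raise the orbitals of the alkyne. The forecaster thought the ring would also take up room at C1-C7. It expected the chloro member to have the lower barrier, and it guessed how wide the gap would be.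

The level is ωB97M-V/def2-TZVP//B3LYP-D3(BJ)/def2-SVP in the gas phase, the energies are given in electronic energy and a barrier is counted from the separated molecules, unless something else is named. On the order of the two members, the blind forecast that the chloro member would have the lower barrier holds: the barrier in electronic energy above the separated molecules at ωB97M-V/def2-TZVP//B3LYP-D3(BJ)/def2-SVP in the gas phase for the chloro member, 0.5 kcal/mol, is lower than that for the cyclopropyl member, 2.9 kcal/mol. The blind forecast of 2.5 kcal/mol for the gap by which the chloro member would lie below the other, both barriers taken in electronic energy above the separated molecules at ωB97M-V/def2-TZVP//B3LYP-D3(BJ)/def2-SVP in the gas phase, came out 0.1 kcal/mol too large, which counts as a hit. Set out from one member to the other, the barrier in electronic energy above the separated molecules at ωB97M-V/def2-TZVP//B3LYP-D3(BJ)/def2-SVP in the gas phase of the cyclopropyl member lies 2.4 kcal/mol above that of the chloro member.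

A barrier is one number; the bonds at the saddle point are the next thing to ask about, member by member. Bond orders are Wiberg bond orders in the IAO basis, at B3LYP-D3(BJ)/def2-SVP. The varied group stands on C7. How far has C1-C7 come in each member? The two members are about the same in the mean share of their change in bond order that the two forming bonds have made, the share of its change in bond order that C1-C7 has made and the synchronicity, all at the transition state. And what of the other new bond, C5-C2, at the end of the alkyne that carries only a hydrogen? The share of its change in bond order that C5-C2 has made at the transition state of the chloro member, 15%, is smaller than that at the transition state of the cyclopropyl member, 22%. Inside each transition state, does either new bond run ahead of its partner? At the transition state of the chloro member, C1-C7 and C5-C2 are about equally far along, and at the transition state of the cyclopropyl member, C5-C2 and C1-C7 are about equally far along. How far along the path do these saddle points lie? The transition state is early in both members. Where does the step end, once the ring is closed? The reaction energy in electronic energy between the separate, relaxed molecules of the two sides at ωB97M-V/def2-TZVP//B3LYP-D3(BJ)/def2-SVP in the gas phase for the chloro member, -93.7 kcal/mol, is lower than that for the cyclopropyl member, -84.8 kcal/mol. One check remains: does the difference in barrier stay when the energies come from the method that made the geometries? The barrier in electronic energy above the separated molecules at B3LYP-D3(BJ)/def2-SVP in the gas phase for the chloro member, -2.0 kcal/mol, is lower than that for the cyclopropyl member, 0.3 kcal/mol.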